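Study note on this step, for later. The forecaster saw the structures, the bonds that change, the level, the medium and what was being asked, and it saw no number from the calculation.

The reaction as drawn: `[cH:3]1[cH:2][n:7][n:8][cH:6][n:10]1.CC(C)(C)/[CH:4]=[CH:9]/[N+](=O)[O-]>>CC(C)(C)[C@H:4]1[C@@H:2]2[CH:3]=[N:10][C@@H:6]([N:8]=[N:7]2)[C@@H:9]1[N+](=O)[O-]`.

As drawn, from left to right, this step is a Diels-Alder reaction of an azine with an alkene.

Partner A is `[cH:3]1[cH:2][n:7][n:8][cH:6][n:10]1`, which bears C2, C3, C6, N7, N8 and N10, and partner B is `CC(C)(C)/[CH:4]=[CH:9]/[N+](=O)[O-]`, which bears C4 and C9.

Reading the drawing first. Partner A is a six-membered ring with three nitrogens in it. Partner B is an alkene with a tert-butyl group at one end and a nitro group at the other. C4 bears the tert-butyl group and C9 bears the nitro group. In the ring, C2 sits between C3 and N7, and C6 sits between N8 and N10. Two bonds form, C2-C4 and C6-C9, and these join the alkene carbons across the ring, so a bicyclic product closes. In that product C4-C9 drops to a single bond, N7-N8 rises to a double bond and C3-N10 rises to a double bond.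

The forecaster reasoned that the two partners were a poor electronic match. It argued that the ring was electron-poor and that the nitro group made the alkene electron-poor as well. The forecaster concluded that frontier-orbital help should be weak and that the barrier should stand above that of matched partners. For the lengths, the forecaster reasoned that C6 was the most electrophilic ring carbon because it sat between two nitrogens. It thought that C9 would carry the partial negative charge of the alkene. The forecaster expected C6-C9 to be the more advanced forming bond on that account. The forecaster expected C2-C4 to trail it, with the less electrophilic ring carbon on one side and the tert-butyl group on the other. The forecaster judged that the transition state should be central, with both forming bonds clearly engaged yet short of their final length.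

Now the calculation, beginning with how high the step climbs. What follows is electronic energy at ωB97M-V/def2-TZVP on geometries from B3LYP-D3(BJ)/def2-SVP in the gas phase wherever nothing else is named, with each barrier counted from the complex of the two partners. For the height of the saddle point, on the geometries optimised at B3LYP-D3(BJ)/def2-SVP, the saddle point's and those of the minima on both sides, the barrier in electronic energy above the complex of the two partners in the gas phase comes to 27.8 kcal/mol at B3LYP-D3(BJ)/def2-SVP, 23.0 kcal/mol at PBE0-D3(BJ)/def2-SVP, 30.0 kcal/mol at ωB97X-D/6-311+G(d,p), 29.2 kcal/mol at ωB97X-D/def2-SVP and 28.5 kcal/mol at ωB97M-V/def2-TZVP. The blind forecast of 30.0 kcal/mol for the barrier in electronic energy above the complex of the two partners at ωB97M-V/def2-TZVP//B3LYP-D3(BJ)/def2-SVP in the gas phase came out 1.5 kcal/mol too high, which counts as a hit. Across the whole step the calculation has a reaction energy of -9.6 kcal/mol in electronic energy between the minima at the two ends of the path at ωB97M-V/def2-TZVP//B3LYP-D3(BJ)/def2-SVP in the gas phase. On the frontier orbitals of the two partners, the gap from the HOMO of partner B to the LUMO of partner A at B3LYP-D3(BJ)/def2-SVP, 5.6 eV, is larger than the gap from the HOMO of partner A to the LUMO of partner B at B3LYP-D3(BJ)/def2-SVP, 4.3 eV.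

Then the geometry of the saddle point, one new bond at a time. At the C2 end, the optimised structure has C2-C4 measuring 2.11 Å at the transition state. The forecast of 2.45 Å for C2-C4 came out 0.34 Å too long. At the carbon between N8 and N10, the structure shows C6-C9 measuring 2.10 Å. The forecast of 2.15 Å for C6-C9 came out 0.05 Å too long, which counts as a hit. Side by side, C2-C4 at the transition state, 2.11 Å, and C6-C9, 2.10 Å, are about the same. For scale, the calculation has C2-C4 measuring 1.57 Å at the product end of the path and C6-C9 measuring 1.55 Å.

By bond order is meant the Wiberg bond order in the IAO basis, by charge the IAO charge, at B3LYP-D3(BJ)/def2-SVP. On that measure the saddle point carries a bond order of 0.43 for C2-C4 at the transition state and a bond order of 0.42 for C6-C9. Within the ring, the same structure has a bond order of 1.65 for N7-N8 and a bond order of 1.64 for C3-N10. The alkene bond shows a bond order of 1.37 for C4-C9. Beside the nitrogens, the structure has a bond order of 1.21 for C2-N7 and a bond order of 1.19 for N8-C6.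

Along the path the bonds change in one stage, and along the path C2-C4 and C6-C9 change together. The calculation also assigns a synchronicity of 0.98 at the transition state. C2-C4 stands at 46% of its change in bond order at the transition state, and C6-C9 stands at 44% of its change in bond order. The two forming bonds have made 45% of their change in bond order on average. As to the look of the saddle point, the blind forecast that the transition state would be central holds: the saddle point is central.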